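`CCC(=O)C(C)(C)[C:7]#[CH:9].C[S:8][OH:4]>>CCC(=O)C(C)(C)/[CH:7]=[CH:9]/[S@:8](C)=[O:4]`

`COC(=O)CC(C)(C)[C:7]#[CH:9].C[S:8][OH:4]>>COC(=O)CC(C)(C)/[CH:7]=[CH:9]/[S@@:8](C)=[O:4]`

One class holds both reactions shown: taken from left to right as drawn, either one is a syn addition of a sulfenic acid to an alkyne over five centres, giving the vinyl sulfoxide.

Both reactions share one partner, the sulfenic acid `C[S:8][OH:4]`, and one reacting unit in the other molecule, the terminal alkyne C7-C9, with C7 bonded to a carbon that bears two methyl groups. The left-hand side of each reaction holds two separate molecules, the acid and the alkyne. The right-hand side holds one molecule, the vinyl sulfoxide: `CCC(=O)C(C)(C)/[CH:7]=[CH:9]/[S@:8](C)=[O:4]` for the propanoyl member and `COC(=O)CC(C)(C)/[CH:7]=[CH:9]/[S@@:8](C)=[O:4]` for the (methoxycarbonyl)methyl member. In both reactions, C7-H4 and C9-S8 are new bonds, and O4-H4 is lost. C7-C9 is drawn as a triple bond on the left-hand side and as a double bond on the right-hand side. The sulfur-oxygen bond is drawn single on the left-hand side and double on the right-hand side. The one changed group stands on the carbon bearing the two methyl groups. In the propanoyl member, the carbonyl carbon of the group is bonded directly to that carbon. In the (methoxycarbonyl)methyl member, a methylene carbon stands between that carbon and the ester carbonyl. On both sides of each reaction, the group sits further off, one carbon away from C7.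

Neither the level nor the medium changes: each number is a reaction energy at B3LYP-D3(BJ)/def2-SVP in the gas phase; reaction energies are ranked with their signs, the more negative being the lower, and not ranked at 1.0 kcal/mol or less apart; either member's reaction energy is a difference between the separate, relaxed molecules of the two sides: right-hand side less left-hand side; neither kind of energy has structures of its own: structures and harmonic frequencies are those of B3LYP-D3(BJ)/def2-SVP; each free energy is that of ideal gases at 1 atm and 298.15 K; where two molecules become one, the free motion of two is traded for vibration in one, and the entropy so lost puts the reaction energy in free energy above the electronic one. The propanoyl member's reaction energy in electronic energy amounts to -25.5 kcal/mol, the (methoxycarbonyl)methyl member's to -28.5 kcal/mol, so that the (methoxycarbonyl)methyl member lies 3.0 kcal/mol lower. In free energy, -10.6 kcal/mol is computed as the reaction energy of the propanoyl member, -11.9 kcal/mol as that of the (methoxycarbonyl)methyl member, so that the (methoxycarbonyl)methyl member lies 1.3 kcal/mol lower. The (methoxycarbonyl)methyl member's reaction energy less the propanoyl member's equals the energy of an exchange on paper, in which the (methoxycarbonyl)methyl member's reaction runs forwards and the propanoyl member's backwards. As the kind of energy changes, the propanoyl member's reaction energy shifts by +14.9 kcal/mol, the (methoxycarbonyl)methyl member's by +16.6 kcal/mol: the difference goes from -3.0 kcal/mol to -1.3 kcal/mol, a change of 1.7 kcal/mol. The count for this class covers 217 pairs built from 172 reactions: by size, reaction energies shift by 14.9 kcal/mol in the median and differences change by 0.4 kcal/mol; eight in ten differences change by no more than 0.8 kcal/mol; for the 144 pairs that can be ranked in electronic energy, the ranking in free energy is the same in 135, reversed in none and too close to call in 9; this pair is part of that count. If the pair is a new one of this class, the difference in electronic energy is kept as the estimate in free energy, with 0.8 kcal/mol either way covering eight cases out of ten; in 135 of the 144 ranked pairs the lower member stays the same; the 0.4 kcal/mol of a difference compares with 14.9 kcal/mol for a reaction energy on its own: at least double; the counts compare one setting with the other and give no verdict on the harmonic treatment. Held against that rule, this pair's difference changes by 1.7 kcal/mol, outside the rule's 0.8 kcal/mol; and the (methoxycarbonyl)methyl member keeps the lower reaction energy from electronic energy to free energy.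

How often such an estimate holds was counted on some computed cases of the class; for further cases it may hold less often.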